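`FC(F)[C:8]1=[C:2](Cl)[CH2:1][N:4]=[N:5][CH2:9]1`

Start with the bonds C1-N4 and C9-N5, and find them in the drawing: `FC(F)[C:8]1=[C:2](Cl)[CH2:1][N:4]=[N:5][CH2:9]1>>FC(F)[C:8]([C:2](Cl)=[CH2:1])=[CH2:9].[N:4]#[N:5]`. The step drawn here, read from left to right, is a retro-Diels-Alder loss of dinitrogen from a 3,6-dihydropyridazine to a diene.

What are you looking at on the left? The reactant is `FC(F)[C:8]1=[C:2](Cl)[CH2:1][N:4]=[N:5][CH2:9]1`, a six-membered ring of four carbons and two nitrogens. Walk round it and you meet C1, C2, C8, C9, N5, N4 and then C1 again. Where are the double bonds? The ring holds two of them, one between C2 and C8 and one between N4 and N5. What does each ring atom carry? C2 bears the chlorine, and C8 bears the difluoromethyl group, whose carbon has two fluorines and one hydrogen. C1 and C9 are methylene carbons, each with two hydrogens, and each is tied to one nitrogen. N4 and N5 carry no hydrogen at all.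

Now, what has to break? C1-N4 and C9-N5 break, and these are the two links that hold the nitrogen pair in the ring. What has to be made? No two atoms that start unbound end up bonded here, and every other change is a change of bond order. N4 and N5 leave as `[N:4]#[N:5]`, where N4-N5 rises to a triple bond. The carbons leave as the open-chain diene `[CH2:1]=[C:2](Cl)[C:8](=[CH2:9])C(F)F`, where C1-C2 rises to a double bond, C8-C9 rises to a double bond and C2-C8 drops to a single bond. C1 and C9 are now its two methylene ends, and the chlorine and the difluoromethyl group stay on C2 and C8.

The geometries come from B3LYP-D3(BJ)/def2-SVP; the barriers, electronic energies in the gas phase, count from the reactant at its lowest located minimum. This step's barrier reads 11.2 kcal/mol at B3LYP-D3(BJ)/def2-SVP and 13.7 kcal/mol at ωB97M-V/def2-TZVP, a move by +2.5 kcal/mol. Eight of ten of the 326 steps of its class computed alike show a move between +2.5 kcal/mol and +4.4 kcal/mol, with a median of +3.3 kcal/mol: this step lies at the lower edge of that span. In eight of ten or more of these steps the class's median, added to the barrier at B3LYP-D3(BJ)/def2-SVP, gave the barrier at ωB97M-V/def2-TZVP to within 1.1 kcal/mol: on a next step of the class computed alike allow for that much. Tried on this step: 14.5 kcal/mol expected, 13.7 kcal/mol found at ωB97M-V/def2-TZVP: off by 0.8 kcal/mol, inside the allowance.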